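`CCC(=O)[C:6]1=[CH:2][O:3][C:9]1(C)C>>CCC(=O)[C:6]([CH:2]=[O:3])=[C:9](C)C`

`C[Si](C)(C)[C:6]1=[CH:2][O:3][C:9]1(C)C>>C[Si](C)(C)[C:6](=[C:9](C)C)[CH:2]=[O:3]`

The two reactions drawn here belong to one class: read from left to right, each is a four-electron ring opening of a 2H-oxete.

Both reactions start from the same four-membered ring, made of C2, O3, C9 and C6. C9 carries two methyl groups, C2 carries one hydrogen, and C2 and C6 are joined by the ring's double bond. One bond breaks, O3-C9, and no new bond forms between atoms that were apart. As the ring opens, C2-O3 rises to a double bond, C6-C9 rises to a double bond, and C2-C6 drops to a single bond. The one thing changed is the group on C6. In the propanoyl member that atom carries a ketone carbonyl with an ethyl chain; in the trimethylsilyl member it carries a silicon atom with three methyl groups. C6 is neither end of the bond that breaks: it stands directly next to C9, and it is an end of both C6-C9 and C2-C6. Each product is an open-chain aldehyde, with C2 as the aldehyde carbon and C6 doubly bonded to C9, which keeps its two methyl groups. The propanoyl member's product also holds a ketone on C6, and the trimethylsilyl member's product keeps the silicon group there.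

Each structure is the one optimised at B3LYP-D3(BJ)/def2-SVP, whatever the level of its energy; the kind of energy and the medium stay the same throughout: electronic energy, in the gas phase; two barriers that lie 1.0 kcal/mol or less apart count as too close to call; the zero of both barriers is the reactant at its lowest located minimum.

The barriers at B3LYP-D3(BJ)/def2-SVP are 19.7 kcal/mol for the propanoyl member and 24.0 kcal/mol for the trimethylsilyl member; the propanoyl member's is the lower by 4.3 kcal/mol.

At B3LYP-D3(BJ)/def2-TZVP the calculation gives 18.2 kcal/mol for the propanoyl member and 22.0 kcal/mol for the trimethylsilyl member; between the two lies a gap of 3.8 kcal/mol, the propanoyl member being the lower.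

With the change of level the propanoyl member's barrier moves by -1.5 kcal/mol and the trimethylsilyl member's by -2.0 kcal/mol; the gap, the trimethylsilyl member's barrier less the propanoyl member's, goes from +4.3 kcal/mol to +3.8 kcal/mol: a move of 0.5 kcal/mol.

With 368 pairs of 264 reactions of this class counted, a barrier's move has a median size of 1.8 kcal/mol, a gap's move one of 0.3 kcal/mol, and eight of ten gaps move by no more than 0.6 kcal/mol; counted over the 296 pairs whose gap is called at B3LYP-D3(BJ)/def2-SVP: the same order at B3LYP-D3(BJ)/def2-TZVP in 291, the other order in none, too close to call in 5; this pair is one of those counted.

Turning to a further pair of the class, the gap at B3LYP-D3(BJ)/def2-TZVP is usually found within 0.6 kcal/mol of the gap at B3LYP-D3(BJ)/def2-SVP; a single barrier is another matter: its median move, 1.8 kcal/mol, is at least twice the gap's, 0.3 kcal/mol; these numbers are on the change of level alone, not on how true either level is.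

For this pair the gap's move is 0.5 kcal/mol: within the 0.6 kcal/mol of eight in ten; the pair's order holds: the propanoyl member has the lower barrier at B3LYP-D3(BJ)/def2-SVP and at B3LYP-D3(BJ)/def2-TZVP.

How often such an estimate holds was counted on some computed cases of the class; for further cases it may hold less often.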